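Question: starting from `CC(=O)c1ccc([C@H:9]2[CH2:3][CH:8]=[N:6]2)cc1>>CC(=O)c1ccc(/[CH:9]=[N:6]/[CH:8]=[CH2:3])cc1`, which bonds change between the labelled atoms, and what stands at each of those atoms?

The reactant `CC(=O)c1ccc([C@H:9]2[CH2:3][CH:8]=[N:6]2)cc1` has a phenyl ring on C9, and that phenyl ring bears an acetyl group para to C9. C9 also holds one hydrogen and is a stereocentre, drawn with a single configuration. Its two neighbours in the small ring are C3, a methylene carbon with two hydrogens, and N6, which bears no hydrogen. C8 stands between C3 and N6, holds one hydrogen and is joined to N6 by a double bond. The small ring has four members: C9, C3, C8 and N6. Every atom is drawn neutral.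

As drawn, from left to right, this step is a four-electron ring opening of a 1-azetine.

The product `[CH2:3]=[CH:8]/[N:6]=[CH:9]/c1ccc(C(C)=O)cc1` is an open chain, and four bonds separate it from the reactant. C3-C9 breaks, and this opens the ring. C3-C8 rises to a double bond, which makes C3 a terminal methylene carbon that still holds its two hydrogens. C8-N6 drops to a single bond, and C8 keeps its one hydrogen between C3 and N6. N6-C9 rises to a double bond, and N6 keeps C8 and C9 as its two neighbours. C9 now bears the phenyl ring, its one hydrogen and the double bond to N6, and it is a stereocentre no more. Each hydrogen stays on the carbon that holds it in the reactant. The phenyl ring and its acetyl group stand unchanged on both sides.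

B3LYP-D3(BJ)/def2-SVP, gas phase, for energies, geometries and harmonic frequencies alike; in this class one molecule passes through the saddle point, and both barriers count from the reactant at its lowest located minimum. Zero-point energy is what a molecule's vibrations keep at absolute zero; a barrier takes in its change from starting point to saddle point. The barrier goes from 26.2 kcal/mol in electronic energy to 24.7 kcal/mol with zero-point energy: by -1.5 kcal/mol. Four in five of 329 counted reactions of the class show a correction from -2.1 kcal/mol to -1.5 kcal/mol, median -1.8 kcal/mol. Among these reactions a correction of -1.8 kcal/mol brought the electronic barrier to the one with zero-point energy, within a margin of 0.3 kcal/mol, in at least four cases in five. 26.2 kcal/mol less 1.8 kcal/mol leaves 24.4 kcal/mol; computed: 24.7 kcal/mol; the gap, 0.3 kcal/mol, lies inside the margin.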